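`COc1ccc([C:10]2=[CH:4][C@@H:5]3[O:11][C:7](=O)[C@@:2]2(F)[CH:6]=[CH:3]3)cc1>>O=[C:7]=[O:11].COc1ccc(-[c:10]2[c:2](F)[cH:6][cH:3][cH:5][cH:4]2)cc1`

`COc1ccc([C:10]2=[CH:4][C@H:5]3[O:11][C:7](=O)[C@:2]2(Cl)[CH:6]=[CH:3]3)cc1>>O=[C:7]=[O:11].COc1ccc(-[c:10]2[c:2](Cl)[cH:6][cH:3][cH:5][cH:4]2)cc1`

As drawn, from left to right, either reaction is a retro-Diels-Alder loss of carbon dioxide from the bicyclic adduct of a 2-pyrone and an alkyne.

One swap separates the fluoro member from the chloro member: fluorine on C2 in the first, chlorine on C2 in the second. The connectivity is otherwise the same, so one account covers both. The reactant is a cage of three two-atom bridges strung between two bridgehead atoms. The bridgeheads are C2 and C5. One bridge is C10 and C4, joined by a double bond, with the para-methoxyphenyl group on C10. Another is C6 and C3, joined by a double bond as well. The third is the ester link: C7, which carries the carbonyl oxygen, and the ring oxygen O11. Two bonds break: C2-C7 and C5-O11. These are the two bonds that tie the ester link to the bridgeheads. Between atoms that were apart, nothing is joined. O11-C7 rises to a double bond, so C7 leaves with two doubly bonded oxygens as carbon dioxide. The six carbons C2, C10, C4, C5, C3 and C6 remain as a benzene ring. The halogen sits directly on C2, a reacting atom that loses its bond to C7. The other product is a biaryl with the halogen on C2 and the para-methoxyphenyl group on the neighbouring C10.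

The geometries come from the gas phase for both media; gaps of 1.0 kcal/mol or less are left uncalled; the kind of energy and the level stay the same throughout: electronic energy, at B3LYP-D3(BJ)/def2-SVP; either member's barrier starts from the reactant at its lowest located minimum.

In the gas phase the barrier is 11.8 kcal/mol for the fluoro member and 12.5 kcal/mol for the chloro member: the two lie 0.7 kcal/mol apart, too close to call.

For the fluoro member the barrier in a conductor-like polarizable continuum model of acetonitrile is 10.6 kcal/mol, for the chloro member it is 11.8 kcal/mol; the gap is 1.2 kcal/mol, and the lower barrier is the fluoro member's.

Going from the gas phase to the conductor-like model of acetonitrile, the barrier of the fluoro member moves by -1.2 kcal/mol, that of the chloro member by -0.7 kcal/mol; with its sign, as the chloro member's barrier less the fluoro member's, the gap reads +0.7 kcal/mol and then +1.2 kcal/mol: a move of 0.5 kcal/mol.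

Taking the counted pairs of the class together, 329 pairs of 247 reactions, by size, the median move is 1.0 kcal/mol for a barrier and 0.4 kcal/mol for a gap, and eight gaps of ten move by 0.7 kcal/mol or less; the order that is called in the gas phase, in 129 pairs, stands in the conductor-like model of acetonitrile in 109, is turned round in none and is too close to call in 20; this pair is one of those counted.

If a further pair of this class is in question, the gap in the conductor-like model of acetonitrile is estimated as the gap in the gas phase, plus or minus 0.7 kcal/mol in eight cases of ten; the barriers themselves move at least twice as far: 1.0 kcal/mol in the median against 0.4 kcal/mol; the 0.7 kcal/mol comes from the spread of the gaps' moves and says nothing of the error of the continuum model.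

Here the gap moves by 0.5 kcal/mol, which is within the allowance of 0.7 kcal/mol; the order of the two is too close to call in the gas phase and called in the conductor-like model of acetonitrile, with the fluoro member the lower.

How often such an estimate holds was counted on some computed cases of the class; for further cases it may hold less often.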